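`C[N+:8](C)(C)[N-:3][C:5](=[O:6])[c:4]1ccc(C#N)cc1`

You have three bonds to watch in this step, C4-N3, C4-C5 and N3-N8, and you find them by comparing the two sides of the drawing: `C[N+:8](C)(C)[N-:3][C:5](=[O:6])[c:4]1ccc(C#N)cc1>>C[N:8](C)C.N#Cc1cc[c:4]([N:3]=[C:5]=[O:6])cc1`.

The step drawn here, read from left to right, is a Curtius-type rearrangement of an N-acyl aminimide, the carbon group passing from the acyl carbon to nitrogen as the tertiary amine leaves.

What do you have on the left? One molecule, `C[N+:8](C)(C)[N-:3][C:5](=[O:6])[c:4]1ccc(C#N)cc1`. N8 carries three methyl groups and N3, and it bears a formal positive charge. N3 bears a formal negative charge and has two neighbours, N8 and C5. C5 is the carbonyl carbon: it has a double bond to O6 and single bonds to N3 and to the ring carbon C4. The ring is a six-membered benzene ring, and a cyano group stands on it para to C4. The molecule as a whole has no net charge.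

What do you have on the right? Two molecules. One is trimethylamine, `C[N:8](C)C`: N8 with its three methyl groups, neutral. The other is an aryl isocyanate, `N#Cc1cc[c:4]([N:3]=[C:5]=[O:6])cc1`, in which N3 stands on the ring carbon C4 and C5 lies in a chain from N3 to O6, with a double bond on each side of it. N3 carries no formal charge here.

Which bond is new? C4-N3 forms, joining the ring directly to nitrogen. Which are gone? C4-C5 breaks, taking the carbonyl carbon off the ring, and N3-N8 breaks, separating the amine from the rest. C5-N3 rises to a double bond. What has N3 exchanged? It has two neighbours on each side, with C4 in the place of N8. And C5? It has three neighbours on the left and two on the right.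

Each reaction energy is taken between the separate, relaxed molecules of the two sides; all energies are electronic energies in the gas phase; one set of geometries, optimised at B3LYP-D3(BJ)/def2-SVP, serves both levels.

From B3LYP-D3(BJ)/def2-SVP to ωB97M-V/def2-TZVP this step's reaction energy goes from -16.7 kcal/mol to -13.5 kcal/mol; the shift is +3.2 kcal/mol.

In this class, with 33 steps counted, the shift has its median at +3.1 kcal/mol; +2.3 kcal/mol to +3.3 kcal/mol holds eight of ten; this step is among those counted and lies inside that span.

On a further step of the class, add 3.1 kcal/mol to its reaction energy at B3LYP-D3(BJ)/def2-SVP to estimate the one at ωB97M-V/def2-TZVP; 0.8 kcal/mol is the margin, that span's farthest reach from its median; what the margin covers is the shift's spread among the counted steps, not the error of either level.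

For this step the rule yields -16.7 kcal/mol plus 3.1 kcal/mol, that is -13.6 kcal/mol; the calculation at ωB97M-V/def2-TZVP has -13.5 kcal/mol; the difference, 0.1 kcal/mol, is inside the margin; taken over unchanged, the value at B3LYP-D3(BJ)/def2-SVP would lie 3.2 kcal/mol from the one at ωB97M-V/def2-TZVP.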